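`FC(F)(F)c1cccc([N:3]=[N+:5]=[N-:9])c1.C[CH:6]=[CH2:2]`

Five atoms make the ring in which the bonds change: N3, N5, N9, C2 and C6. I take them one by one. N3, N5 and N9 are the azide chain. C6 and C2 are the two alkene carbons. Here is the reaction as drawn: `FC(F)(F)c1cccc([N:3]=[N+:5]=[N-:9])c1.C[CH:6]=[CH2:2]>>C[C@H:6]1[N:3](c2cccc(C(F)(F)F)c2)[N:5]=[N:9][CH2:2]1`. The step drawn here, read from left to right, is a 1,3-dipolar cycloaddition of an azide to an alkene.

Now the atoms. N3 carries the benzene ring. That ring has a trifluoromethyl group in the meta position to the azide. N5 is the middle nitrogen, with a formal plus charge. N9 is the end nitrogen, with a formal minus charge. C6 carries the methyl group. C2 is the methylene end.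

I read the bonds off the two sides. N3-C6 forms. N9-C2 forms. That makes two new bonds, and they close the ring. N3-N5 is drawn double on the left and drops to a single bond. C6-C2 is drawn double on the left and drops to a single bond as well. N9-N5 is drawn double on both sides. The formal charges on N5 and N9 are gone on the right.

The product is `C[C@@H:6]1[CH2:2][N:9]=[N:5][N:3]1c1cccc(C(F)(F)F)c1`. I count its ring: three nitrogens in a row and two carbons, five members. N3 now holds the benzene ring, N5 and C6. N9 holds N5 and C2. C6 stands in the ring as a stereocentre, drawn with one definite configuration.

That is what the drawing gives. For the rest I need the calculation, and I fix my terms now. Energies are given in electronic energy at B3LYP-D3(BJ)/def2-SVP in the gas phase and a barrier is counted from the complex of the two partners, unless something else is named. The charges are IAO charges and the bond orders are of Wiberg's kind, in the IAO basis.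

I walk the path from the reactant end, with the ring in view. Along the path the bonds change in one stage. Where does the transition state lie? The transition state lies at 43% of the stretch of the path in which the bonds change. How high does the path stand at that point? The calculation finds a barrier of 18.2 kcal/mol in electronic energy above the complex of the two partners at B3LYP-D3(BJ)/def2-SVP in the gas phase. Beside it I set a barrier of 23.1 kcal/mol in electronic energy above the complex of the two partners at ωB97M-V/def2-TZVP//B3LYP-D3(BJ)/def2-SVP in the gas phase. How far have the forming bonds come there? The two forming bonds have made 34% of their change in bond order at the transition state, on average: by that measure (under 40% early, over 60% late) it is early; where it lies on the way, in per cent of the stretch, is another measure.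

How long are N3-C6 and N9-C2 at the transition state, and what are their bond orders? 43% into the stretch of the path in which the bonds change, the electronic energy at B3LYP-D3(BJ)/def2-SVP in the gas phase stands at 18.2 kcal/mol above the complex of the two partners; N3-C6 is 2.22 Å long (bond order 0.28), N9-C2 is 2.10 Å long (0.39). Then I read N3-C6 and N9-C2 once more. 74% into that stretch the energy stands at 6.1 kcal/mol; N3-C6 is 1.93 Å long (bond order 0.64), N9-C2 is 1.71 Å long (0.82). The path goes on beyond the point at 74% of that stretch: the energy there is still 29.5 kcal/mol above the minimum at the product end of the path. The step carries a reaction energy that comes to -23.4 kcal/mol in electronic energy between the minima at the two ends of the path at B3LYP-D3(BJ)/def2-SVP in the gas phase.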